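In `C[NH:7][C:5](=[O:8])/[C:3](O)=[N:2]\O>>C[NH:7][N:2](O)[C:3](O)=[C:5]=[O:8]`, the carbonyl carbon C5 bears the methylamino group through N7, its neighbour C3 bears a hydroxyl group, and N2, doubly bonded to C3, bears a second hydroxyl group. In this step a nitrogen-nitrogen bond forms, a carbon-nitrogen bond breaks, a carbon-carbon single bond becomes a double bond and a carbon-nitrogen double bond becomes a single bond; the steps of its class, steps that start from one molecule, taken from a public data set and computed anew, all share this pattern of bonds between the same elements. The class takes in which changing bonds share an atom and leaves out all else in a structure; in size the members go up to 9 non-hydrogen atoms.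

The reactant is an oxime, with C3 as its carbon and N2 as its nitrogen, and the amide group made up of C5, O8 and N7 is attached at C3. N7 is the amide nitrogen, and it carries a methyl group and one hydrogen besides its bond to C5. The two atoms that become joined, N7 and N2, are the two ends of the chain N7, C5, C3, N2. The N7-C5 bond breaks and the new N7-N2 bond forms, and the methylamino group passes from the carbonyl carbon to the oxime nitrogen. The C3-N2 bond drops to a single bond, and C3-C5 rises to a double bond. At the saddle point, N7, C5, C3 and N2 make up a ring of four atoms, and O8 lies outside it. The product is a ketene: C5 now bears just its two double bonds, to C3 and O8, C3 bears its hydroxyl group and N2, and N2 bears its hydroxyl group and the methylamino group.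

Geometries from B3LYP-D3(BJ)/def2-SVP; on them electronic energies in the gas phase, barriers from the minimum at the reactant end of the path. +1.1 kcal/mol: by so much this step's barrier moves from B3LYP-D3(BJ)/def2-SVP, 89.7 kcal/mol, to ωB97M-V/def2-TZVP, 90.8 kcal/mol. In its class, 67 steps computed alike, the same change comes to +2.0 kcal/mol in the median and to between -0.9 kcal/mol and +4.8 kcal/mol in eight of ten: this step lies inside that span. A median move of +2.0 kcal/mol is less than the scatter around it: the allowance counts for more than the median; the barrier at ωB97M-V/def2-TZVP of a next step computed alike is estimated by its barrier at B3LYP-D3(BJ)/def2-SVP with the class's median added, give or take 2.9 kcal/mol: of the steps counted, eight of ten or more bear that out. This step's own barriers, 89.7 kcal/mol at B3LYP-D3(BJ)/def2-SVP and 90.8 kcal/mol at ωB97M-V/def2-TZVP, differ by 1.1 kcal/mol; with the median added the sum reads 91.7 kcal/mol and misses by 0.9 kcal/mol: within the allowance. This step belongs to the 67 steps counted.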